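At the reactant end of the path, every bond of the starting molecule stands as drawn, and the step from there to the two products is `CC(=O)N(C)c1cc[c:1](-[c:9]2[n:8][o:2][c:6](=O)[o:4]2)cn1>>CC(=O)N(C)c1cc[c:1]([N:8]=[C:9]=[O:4])cn1.O=[C:6]=[O:2]`. The step drawn here, read from left to right, is a loss of carbon dioxide from a dioxazolone to an isocyanate (the Lossen type).

The reactant `CC(=O)N(C)c1cc[c:1](-[c:9]2[n:8][o:2][c:6](=O)[o:4]2)cn1` is a single molecule of two rings, joined by the bond C1-C9. One of the rings is a pyridine. Its carbon C1 carries no hydrogen, and the two ring neighbours of C1 are carbons that do; one of these neighbours is bonded to the ring nitrogen. Opposite C1 across the pyridine stands a carbon that is also bonded to the ring nitrogen, and this carbon bears an amide nitrogen with a methyl group and an acetyl group on it.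

The other ring is the dioxazolone, and it has five atoms: C9, N8, O2, C6 and O4, in that order around the ring. C9 carries the pyridine. N8 has no substituent outside the ring. C6 holds a carbonyl oxygen outside the ring, and that oxygen stands on C6 on both sides of the arrow.

On the product side, the isocyanate `CC(=O)N(C)c1cc[c:1]([N:8]=[C:9]=[O:4])cn1` has the chain C1, N8, C9, O4 running out from the pyridine, and carbon dioxide `O=[C:6]=[O:2]` consists of C6 with O2 and the carbonyl oxygen. The pyridine has thus changed its point of attachment, from C9 to N8, which is the neighbouring atom in the dioxazolone.

One bond forms: C1-N8 is the new bond. Three bonds break: C1-C9 breaks, N8-O2 breaks, and C6-O4 breaks. Two further bonds stay in place and change their order: C9-O4 rises to a double bond, and O2-C6 rises to a double bond. The dioxazolone ring is gone at the product end.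

The two drawn ends name these changes and leave open how far each has come at the saddle point, which only the path can tell. The acetyl group, the methyl group and the ring nitrogen stand as drawn on both sides of the arrow.

Energies are electronic, at B3LYP-D3(BJ)/def2-SVP in the gas phase, counted from the minimum at the reactant end of the path; how far a bond has come means the share made of its change in Wiberg bond order between the path's two ends. The barrier comes to 41.1 kcal/mol, the reaction energy to -45.4 kcal/mol. The saddle point in numbers: C1-N8 2.13 Å (bond order 0.18), C1-C9 1.52 Å (bond order 0.86), N8-O2 1.94 Å (bond order 0.34) and C6-O4 2.07 Å (bond order 0.23). 45%: so far, on the mean, the four forming and breaking bonds have come at the saddle point; over 206 steps of the class, computed alike, the median is 45%, and the middle eight tenths run from 44% to 46%: this step lies at that median. Up to a reaction energy of -46.1 kcal/mol, their median, these steps make up the more downhill half, with saddle points at a median of 45%; the other half at 45%: within a point of each other: in this class the two halves do not part; this step is of the less downhill half. Three classes, computed alike and ordered by their median reaction energies, each with that median and, behind it, the median of how far the bonds have come at its saddle points: this step's own class, 206 steps: -46.1 kcal/mol, 45%; 111 steps of the kind a Chapman rearrangement: -18.7 kcal/mol, 46%; 34 steps of the kind a [2+2] cycloreversion of a cyclobutanone to a ketene and an alkene: +22.7 kcal/mol, 52%. A next step of this step's class has one point to allow for around the class's median: eight of ten or more of its steps keep within that.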